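In the reaction `CCC[C@H:7](C(C)C)[C:1](=O)[N:4]=[N+:6]=[N-:3]>>CCC[C@H:7](C(C)C)[N:4]=[C:1]=O.[N:6]#[N:3]`, carbon C7 bears a hydrogen, a propyl chain, an isopropyl group and the carbonyl carbon C1, and C1 bears, beside its oxygen, the azide chain N4, N6, N3. The step drawn here, read from left to right, is a Curtius rearrangement. The left side holds one molecule, the acyl azide `CCC[C@@H:7]([C:1](=O)[N:4]=[N+:6]=[N-:3])C(C)C`, whose azide chain carries a formal positive charge on N6 and a formal negative charge on N3. The right side holds two molecules, the isocyanate `CCC[C@@H:7]([N:4]=[C:1]=O)C(C)C` and dinitrogen `[N:6]#[N:3]`, and neither carries a formal charge. C7-N4 forms as the new bond on the product side. Two bonds are gone: C7-C1 breaks and N4-N6 breaks. C7 passes from C1 to N4, and N4 then stands between C7 and C1. C1-N4 rises to a double bond, and C1 carries double bonds to N4 and to its oxygen. N6-N3 rises to a triple bond, and these two atoms leave as dinitrogen. At C7, N4 occupies the place that C1 held, and the drawn configuration at this carbon is the same on both sides.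

The energies are electronic, in the gas phase; by reaction energy is meant the difference between the separate, relaxed molecules of the two sides; one set of geometries, optimised at B3LYP-D3(BJ)/def2-SVP, serves both levels. From B3LYP-D3(BJ)/def2-SVP to ωB97M-V/def2-TZVP this step's reaction energy goes from -45.7 kcal/mol to -54.2 kcal/mol; the shift is -8.5 kcal/mol. For this class (224 counted steps), the shift has its median at -9.1 kcal/mol; -9.6 kcal/mol to -8.6 kcal/mol holds eight of ten; this step, one of those counted, lies over that span. On a further step of the class, take 9.1 kcal/mol off the value at B3LYP-D3(BJ)/def2-SVP, and the result estimates its reaction energy at ωB97M-V/def2-TZVP, give or take 0.5 kcal/mol, as far as that span reaches from the median; it is the shift's spread that the margin measures: how near either level comes to the true value is another matter. Applied to this step, the rule turns -45.7 kcal/mol into -54.8 kcal/mol (less 9.1 kcal/mol); the calculation at ωB97M-V/def2-TZVP has -54.2 kcal/mol; 0.6 kcal/mol apart, outside the margin.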